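Where along its path does the saddle point of the step `COC(=O)[C@@H]1C[C@@H:8]2[CH:6]=[C:9](C(=O)OC)[C@H:1]1[O:2][C:4]2=O>>COC(=O)[C@@H]1C[CH:8]=[CH:6][C:9](C(=O)OC)=[CH:1]1.O=[C:4]=[O:2]` lie, and how does that stand among steps of its kind?

Two bonds have to break, C8-C4 and C1-O2.

As drawn, from left to right, this step is a retro-Diels-Alder loss of carbon dioxide from the bicyclic adduct of a 2-pyrone and an alkene.

Let us take the reactant atom by atom. It is a bicycle with two bridgehead carbons, C8 and C1, and three bridges of two atoms each run between them. One bridge is the alkene, with C6 double-bonded to C9. The second is a saturated pair: a methylene group joined to C8, and a ring carbon joined to C1 that carries an ester group and a hydrogen. The third is the lactone bridge: C1 holds O2, O2 holds C4, and C4 is a carbonyl carbon joined to C8.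

Now, what sits on the reacting atoms? C9 carries the other ester group, and C9 stands right beside C1. C6 carries a hydrogen. C1 and C8 each carry a hydrogen as well, and neither bears a substituent beyond that and its ring neighbours. The first ester group therefore sits next to C1, on the saturated bridge, while the methylene group is the neighbour of C8 on that same bridge.

Next, follow the bonds. The drawing marks no bond forming between atoms that were unbonded. The two breaking bonds are the ones that tie the lactone bridge to the bridgeheads. Once C8-C4 and C1-O2 are gone, O2 and C4 stay joined, O2-C4 rises to a double bond, and the carbonyl oxygen on C4 stays in place: that unit is the carbon dioxide on the right of the arrow. In the part that remains, C8-C6 rises to a double bond, C9-C1 rises to a double bond, and C6-C9 drops to a single bond.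

The product keeps a carbocycle of six ring atoms, with the two double bonds joined through the single bond between C6 and C9. The ester group on C9 now stands on that diene, and the ester-bearing saturated carbon remains a stereocentre, with the methylene group between it and C8.

A bond's progress is the share made of its change in Wiberg bond order from end to end of the path; the energies, electronic, in the gas phase, at B3LYP-D3(BJ)/def2-SVP, count from the minimum at the reactant end of the path. 34.3 kcal/mol up to the saddle point, -5.4 kcal/mol from end to end of the path. The saddle point in numbers: C8-C4 1.83 Å (bond order 0.54) and C1-O2 2.13 Å (bond order 0.29). The 246 steps of its class, computed alike, have a median of 54% for how far the two breaking bonds have come at the saddle point, and eight of ten lie between 53% and 55%; here it is 55% on the mean: this step lies at the upper edge of that span, within a point of its end. Cut in two at their median reaction energy, -9.5 kcal/mol, these steps stand so: the more downhill half has its saddle points at a median of 54%, the other half at 54%: within a point of each other: in this class the two halves do not part; this step is of the less downhill half. Beside two other classes computed alike, from the most downhill on, each with its median reaction energy and the median of how far the bonds have come at its saddle points: 695 steps of the kind a 1,3-dipolar cycloaddition of a sulfine (a thiocarbonyl oxide) to an alkyne: -56.6 kcal/mol, 30%; this step's own class, 246 steps: -9.5 kcal/mol, 54%; 125 steps of the kind a retro-Diels-Alder loss of an alkene from a bicyclooctadiene to an arene: -4.9 kcal/mol, 51%. In 0 of every 100 steps of this step's class the bond that stands in C8-C4's place is further along at the saddle point than the one in C1-O2's, in 100 the other way round; in 0 the two are level or no call can be made; in this step C1-O2 is the further along. A next step of this step's class has one point to allow for around the class's median: eight of ten or more of its steps keep within that. At the more reliable ωB97M-V/def2-TZVP the median reaction energy for the 1,3-dipolar cycloaddition of a sulfine to an alkyne would be about -49 kcal/mol in place of -56.6 kcal/mol.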